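`COC(OC)[CH2:8][C:3]Cl`

Does it matter for this hydrogen shift whether a dimethoxymethyl or a cyclopentyl group sits on C8?

Let us begin with the one change: the two reactants differ in the group on C8 and in nothing else. `COC(C[C]Cl)OC` carries dimethoxymethyl there, and `Cl[C]CC1CCCC1` carries cyclopentyl. Now write out the reactions with their labels. The dimethoxymethyl reaction is `COC(OC)[CH2:8][C:3]Cl>>COC(OC)/[CH:8]=[CH:3]/Cl`, and its cyclopentyl counterpart is `Cl[C:3][CH2:8]C1CCCC1>>Cl/[CH:3]=[CH:8]/C1CCCC1`.

Read the labels with care. C3 holds the chlorine, and C8 holds the varied group along with H8, the hydrogen that moves. H8-C8 breaks, H8-C3 forms, and C8-C3 rises to a double bond. The varied group therefore stands directly on an atom that gives up a bond, and on one end of the new double bond.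

That leaves two open questions. What barrier does each member have? And what do the bonds around H8 look like at each transition state?

Take the barrier to begin with. For all the energies here, energies are given in electronic energy at ωB97M-V/def2-TZVP//B3LYP-D3(BJ)/def2-SVP in the gas phase, unless something else is named, and a barrier is counted from the minimum at the reactant end of the path. With that settled, going from the dimethoxymethyl member to the cyclopentyl member lowers the barrier in electronic energy above the minimum at the reactant end of the path at ωB97M-V/def2-TZVP//B3LYP-D3(BJ)/def2-SVP in the gas phase by 3.1 kcal/mol, from 11.7 kcal/mol to 8.6 kcal/mol.

Now go to the transition states, one member at a time. For the bonds, by bond order is meant the Wiberg bond order in the IAO basis, at B3LYP-D3(BJ)/def2-SVP. The group sits on C8, and the bond to ask about next is the one that C8 gives up, H8-C8, with H8-C3 beside it. In the calculation, H8-C3 at the transition state of the dimethoxymethyl member, 1.33 Å, and H8-C8, 1.30 Å, are about the same. How do those two bonds compare in progress? Here H8-C8 and H8-C3 are about equally far along at the transition state of the dimethoxymethyl member.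

Turn to the other structure and ask the same about its two bonds to H8. There, H8-C3 at the transition state of the cyclopentyl member, 1.33 Å, and H8-C8, 1.30 Å, are about the same.

Set the pair side by side, and the two members are about the same in the H8-C3 distance, the H8-C8 distance, the share of its change in bond order that H8-C3 has made and the share of its change in bond order that H8-C8 has made, all at the transition state. As for the place of the saddle point along the path, the transition state is central in both members.

Where does the step end? The reaction energy in electronic energy between the minima at the two ends of the path at ωB97M-V/def2-TZVP//B3LYP-D3(BJ)/def2-SVP in the gas phase for the dimethoxymethyl member, -59.6 kcal/mol, is lower than that for the cyclopentyl member, -58.1 kcal/mol.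

Finally, look at the two barriers from the method that produced the geometries. The first member comes to a 12.5 kcal/mol barrier in electronic energy above the minimum at the reactant end of the path at B3LYP-D3(BJ)/def2-SVP in the gas phase for the dimethoxymethyl member. The second member has a 9.5 kcal/mol barrier in electronic energy above the minimum at the reactant end of the path at B3LYP-D3(BJ)/def2-SVP in the gas phase for the cyclopentyl member.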